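Start with the groups that sit next to the metal, and keep this drawing in front of you. `COc1c[c:1]([I:3])cc2cc(-c3ccnn3-c3ccccc3)c(=O)oc12.[Cu:2]<-1(<-[n]2ccccc2-c2cccc[n]21)[N:4]1C(CCC1)=O>>[Cu:2]<-1([I:3])([N:4]2C(=O)CCC2)([c:1]2cc3c(c(OC)c2)oc(c(c3)-c2n(ncc2)-c2ccccc2)=O)<-[n]2c(-c3cccc[n]31)cccc2`

What does the copper hold? In the starting complex Cu2 carries bipyridine and a deprotonated pyrrolidinone. The other partner is an aryl iodide: C1 carries I3 on the benzene ring of a fused lactone, that ring also bears a methoxy group, and the lactone ring bears a pyrazole with a phenyl group on it. At the start the two drawn molecules form one complex. At the start the aryl halide lies beside the complex and is not bound to Cu2, so the barrier holds its whole approach. What kind of step is this? The change drawn is an oxidative addition of an aryl halide to a neutral copper complex. As drawn, Cu2-C1 and Cu2-I3 form while C1-I3 breaks. The energies and coordinates rest on OrbMol v2, which is a neural network potential. All three points were calculated as singlets.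

The forecaster had the structures, the type of step, the method and a remark on the start, and no number. The forecaster judged Cu2 an electron-rich centre and a good donor, with the hard amide nitrogen N4 pushing up the filled metal orbitals and the bipyridine able to accept some of the density. It reasoned that the fused lactone and its carbonyl withdrew electrons from C1 and lowered the carbon-iodine antibonding orbital, that the methoxy group opposed this only slightly, and that the weak C1-I3 bond favoured cleavage. It still expected a substantial barrier, as copper resisted the change and the product was crowded around the metal. It added that dispersion held the bound start down in the gas phase, which lengthened the climb, and that nothing around the complex rewarded charge separation at the transition state. It reasoned that the new bonds to Cu2 poorly repaid the broken bond and the crowding, and it expected a mildly uphill step. It pictured the saddle point as a compact triangle of Cu2, C1 and I3, fairly late for an uphill step, with C1 already near bonding to the metal.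

Now turn to the calculation. OrbMol v2 approximates ωB97M-V/def2-TZVPD; a small network taught at that level on like steps corrected the electronic energies. The electronic energies hold no zero-point energy. The scale is gas-phase electronic energy, from the starting minimum. The step has to cross a barrier of 22.8 kcal/mol. Only one starting arrangement and conformer of the partners was followed. On the barrier the forecaster gave 23.0 kcal/mol, which is 0.2 kcal/mol too high. Where does the climb leave you? The step ends 20.1 kcal/mol above its start. For the end minus the start the guess stood at 7.0 kcal/mol, 13.1 kcal/mol too low. From the second minimum you meet a return barrier of 2.7 kcal/mol. One barrier of the step, forward or back, lies near the error of the method.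

What happens to the breaking bond? C1-I3 is 2.09 Å in the first minimum, 2.45 Å in the transition state and 3.02 Å in the second minimum. The guess for C1-I3 at the saddle point, 2.40 Å, proved 0.05 Å too short. And the iodine on the metal? Cu2-I3 is 2.52 Å at the transition state and 2.48 Å in the second minimum. What about the angles at the copper? The angle C1-Cu2-I3 goes from 64° at the saddle to 86° in the second minimum. The angle N4-Cu2-C1 is 92° at the saddle point and 85° in the second minimum. And the amide nitrogen? Cu2-N4 goes from 1.98 Å in the transition state to 1.90 Å in the second minimum. Last, the new bond to carbon: Cu2-C1 is 2.04 Å at the saddle point and 1.91 Å in the second minimum. On Cu2-C1 at the transition state the forecaster offered 2.00 Å, which is 0.04 Å too short. At the end of this step one nitrogen of the chelating ligand is held only loosely by copper.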